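`[N-:8]=[N+:9]=[O:6].C1CC1[CH:1]=[CH2:4]`

Five atoms make the ring that matters here: O6, N9, N8, C4 and C1. I write the step down before anything else. As drawn it is `[N-:8]=[N+:9]=[O:6].C1CC1[CH:1]=[CH2:4]>>C1CC1[C@@H:1]1[O:6][N:9]=[N:8][CH2:4]1`.

I take the left side. One molecule is `[N-:8]=[N+:9]=[O:6]`, a chain of three atoms with N9 in the middle. N9 carries the positive formal charge and N8 the negative one. The other molecule is `C1CC1[CH:1]=[CH2:4]`, with a double bond between C1 and C4. C1 carries a three-membered carbon ring. C4 is a methylene end.

Now the right side: `C1CC1[C@@H:1]1[O:6][N:9]=[N:8][CH2:4]1`. I walk round its new ring: C1 to O6, O6 to N9, N9 to N8, N8 to C4, and C4 back to C1. That makes five ring atoms. The three-membered ring is drawn alike on both sides. Both formal charges are gone on the right. Every atom of the two molecules ends up in the one product.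

Next I list the bonds. Two bonds form: O6-C1 and N8-C4. O6 has one bond partner on the left and two on the right. C4 is bonded to N8 on the right. C1-C4 drops to a single bond. O6-N9 drops to a single bond as well. These are the bonds I track.

The step drawn here, read from left to right, is a 1,3-dipolar cycloaddition of nitrous oxide to an alkene.

I fix my terms once, and then I go along the path. The setting, unless another is named: electronic energy, B3LYP-D3(BJ)/def2-SVP, the gas phase, with a barrier measured from the complex of the two partners. Bond orders are Wiberg bond orders in the IAO basis and charges are IAO charges.

I look at the two pairs of atoms, O6 with C1 and N8 with C4. The point at 4% of the stretch of the path in which the bonds change has an electronic energy at B3LYP-D3(BJ)/def2-SVP in the gas phase of 14.5 kcal/mol above the complex of the two partners, with 2.49 Å for O6-C1 (bond order 0.05), 2.42 Å for N8-C4 (0.07).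

Where does the transition state lie? The transition state comes at 45% of the stretch of the path in which the bonds change.

How high is it? The calculation finds a 26.6 kcal/mol barrier at B3LYP-D3(BJ)/def2-SVP in the gas phase, in electronic energy, above the complex of the two partners. Beside it I set a 31.1 kcal/mol barrier at ωB97M-V/def2-TZVP//B3LYP-D3(BJ)/def2-SVP in the gas phase, in electronic energy, above the complex of the two partners.

How far have the bond changes come at that transition state? Judged by how far the bond changes have come at the transition state, 40% on average (under 40% early, over 60% late), the transition state is central; the per cent of the stretch says where it lies on the way, which is another measure.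

I note one plain statement on the course of the path. Along the path the bonds change in one stage.

I turn to O6-C1 and N8-C4 once more. The point at 100% of the stretch of the path in which the bonds change has an electronic energy at B3LYP-D3(BJ)/def2-SVP in the gas phase of 0.7 kcal/mol above the complex of the two partners, with 1.57 Å for O6-C1 (bond order 0.83), 1.50 Å for N8-C4 (0.97).

The point at 100% of that stretch is not the path's end: its energy stands 4.2 kcal/mol above the minimum at the product end of the path. For the step as a whole I get a -3.5 kcal/mol reaction energy at B3LYP-D3(BJ)/def2-SVP in the gas phase, in electronic energy, between the minima at the two ends of the path.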